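`C[N:3]=[N+:9]=[N-:7].CCO[C:5]1=[CH:1]CCC1`

Let us begin with what sits on the reacting atoms. The azide carries a methyl group on N3, with N9 in the middle of the chain and N7 at its free end. The alkene has an ethoxy group on C5, while C1 bears one hydrogen, and both carbons belong to a five-membered carbon ring. We write the whole step on the board: `C[N:3]=[N+:9]=[N-:7].CCO[C:5]1=[CH:1]CCC1>>CCO[C@:5]12CCC[C@H:1]1[N:7]=[N:9][N:3]2C`.

The step drawn here, read from left to right, is a 1,3-dipolar cycloaddition of an azide to an alkene.

Reading the drawing, we see that N3-C5 and N7-C1 are the new bonds, and that C5-C1 and N3-N9 each drop to a single bond. The product has a new ring of five atoms fused to the old one.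

What would one say from the structures alone, with no number at hand? The forecaster reasoned that the ethoxy oxygen would push electron density onto C1, and that the pairing drawn would be the electronically matched one. One would expect the ethoxy group and the mild acceptor character of the azide to lower the barrier somewhat. The forecaster thought that the substituents around C5 would pull the other way. It assumed that the azide would have to bend, and that this would slow the addition. The forecaster judged the barrier from the balance of these effects.

For the reaction energy, the forecaster reasoned that two new bonds replacing two pi bonds would be strongly favourable. It expected some cost from the fused ring system and from the lost conjugation between the oxygen lone pair and the alkene. It concluded that the step should still run clearly downhill.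

Now we need energies, and here the level is ωB97M-V/def2-TZVP//B3LYP-D3(BJ)/def2-SVP in the gas phase, energies are told in electronic energy and a barrier is measured from the separated molecules, save where something else is named. For this saddle point the calculation finds a 20.4 kcal/mol barrier at ωB97M-V/def2-TZVP//B3LYP-D3(BJ)/def2-SVP in the gas phase, in electronic energy, above the separated molecules. On the height of the climb, the blind forecast of 21.0 kcal/mol for the barrier in electronic energy above the separated molecules at ωB97M-V/def2-TZVP//B3LYP-D3(BJ)/def2-SVP in the gas phase proved 0.6 kcal/mol too high, which counts as a hit.

Next we hold the structures still and change the method alone. With the saddle point and the minima on both sides kept as optimised at B3LYP-D3(BJ)/def2-SVP, the barrier in electronic energy above the separated molecules in the gas phase comes to 12.9 kcal/mol at B3LYP-D3(BJ)/def2-SVP, 18.0 kcal/mol at B3LYP-D3(BJ)/def2-TZVP, 16.9 kcal/mol at M06-2X/6-31G(d), 13.4 kcal/mol at PBE0-D3(BJ)/def2-SVP and 20.4 kcal/mol at ωB97M-V/def2-TZVP. We take the shifts one at a time. In electronic energy in the gas phase, the change from B3LYP-D3(BJ)/def2-SVP to B3LYP-D3(BJ)/def2-TZVP//B3LYP-D3(BJ)/def2-SVP raises the barrier, counted from the separated molecules, by 5.1 kcal/mol. Next on the board, in electronic energy in the gas phase, the change from B3LYP-D3(BJ)/def2-SVP to M06-2X/6-31G(d)//B3LYP-D3(BJ)/def2-SVP raises the barrier, counted from the separated molecules, by 4.0 kcal/mol. Last, in electronic energy in the gas phase, the change from B3LYP-D3(BJ)/def2-SVP to PBE0-D3(BJ)/def2-SVP//B3LYP-D3(BJ)/def2-SVP moves the barrier, counted from the separated molecules, by 0.5 kcal/mol: the two values count as about the same.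

Where does the step lead? The path ends on a reaction energy of -30.6 kcal/mol at ωB97M-V/def2-TZVP//B3LYP-D3(BJ)/def2-SVP in the gas phase, in electronic energy, between the minima at the two ends of the path. We also note a reaction energy of -24.6 kcal/mol at B3LYP-D3(BJ)/def2-SVP in the gas phase, in electronic energy, between the minima at the two ends of the path. The two sides come to a reaction energy of -34.7 kcal/mol at ωB97M-V/def2-TZVP//B3LYP-D3(BJ)/def2-SVP in the gas phase, in electronic energy, between the separate, relaxed molecules of the two sides. The blind forecast of -30.0 kcal/mol for the reaction energy in electronic energy between the separate, relaxed molecules of the two sides at ωB97M-V/def2-TZVP//B3LYP-D3(BJ)/def2-SVP in the gas phase proved 4.7 kcal/mol too high.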